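How far along its path does the saddle point lie in `COC(=O)c1ccc(C[CH2:6][C:1](=O)[CH:2]=[N+:5]=[N-:7])cc1>>COC(=O)c1ccc(C[CH2:6][CH:2]=[C:1]=O)cc1.[N:5]#[N:7]`, and how does that compare with other steps of its kind?

Let us start with the bonds that have to be made and broken: C6-C2 forms, and C6-C1 and C2-N5 break. The step drawn here, read from left to right, is a Wolff rearrangement.

Now let us go through what is drawn, slowly. On the left stands one molecule, `COC(=O)c1ccc(CCC(=O)C=[N+]=[N-])cc1`, an alpha-diazo ketone that also carries a methyl ester on a benzene ring. On the right stand two molecules, the ketene `COC(=O)c1ccc(CCC=C=O)cc1` and dinitrogen `N#N`.

Take the reacting atoms one at a time. C1 is the ketone carbon: it carries the carbonyl oxygen, and its two carbon neighbours are C2 and C6. C2 carries one hydrogen and the diazo group, through which it is bonded to N5. N5 bears the formal positive charge, and N7, at the end of the group, bears the formal negative charge. C6 is a methylene carbon. Its other carbon neighbour is a further methylene group, which has no label and is joined to the benzene ring.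

The ring has six members and two substituents, opposite each other in the para relation: this chain at one position and the methyl ester group at the other. Two methylene groups therefore separate the ring from C1, and one separates it from C6. The ester group stands on the ring alone, away from the reacting atoms.

Now follow the atoms from left to right. C6 leaves C1 and moves to the neighbouring carbon, so C6-C2 is the new bond and C6-C1 is lost. C2-N5 breaks, and N5 and N7 depart as dinitrogen, with N5-N7 drawn as a triple bond. C1-C2 rises to a double bond. C1 keeps its oxygen, so C2, C1 and that oxygen make up the ketene unit. The chain with its ring and ester travels with C6, unchanged as drawn. C2 keeps its hydrogen and now holds C6 and C1 as its carbon neighbours.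

Energies are electronic, at B3LYP-D3(BJ)/def2-SVP in the gas phase, counted from the minimum at the reactant end of the path; how far a bond has come means the share made of its change in Wiberg bond order between the path's two ends. The step has a barrier of 44.1 kcal/mol and a reaction energy of -22.7 kcal/mol. The saddle point has C6-C2 at 2.22 Å (bond order 0.19), C6-C1 at 1.60 Å (bond order 0.78) and C2-N5 at 2.14 Å (bond order 0.23). 40%: so far, on the mean, the three forming and breaking bonds have come at the saddle point; over 104 steps of the class, computed alike, the median is 40%, and the middle eight tenths run from 39% to 41%: this step lies at that median. Cut in two at their median reaction energy, -23.2 kcal/mol, these steps stand so: the more downhill half has its saddle points at a median of 40%, the other half at 40%: within a point of each other: in this class the two halves do not part; this step is of the less downhill half. Beside two other classes computed alike, from the most downhill on, each with its median reaction energy and the median of how far the bonds have come at its saddle points: a 1,3-dipolar cycloaddition of a nitrile oxide to a nitrile, 66 steps: -52.6 kcal/mol, 21%; this step's class, 104 steps: -23.2 kcal/mol, 40%; a retro-Diels-Alder loss of an alkyne from a 7-oxanorbornadiene to a furan, 198 steps: +11.1 kcal/mol, 60%. On a next step of this step's class allow for one point to either side of the class's median: eight of ten or more of its steps lie within that. With the geometries unchanged, a better level, ωB97M-V/def2-TZVP, gives this step a barrier of 35.1 kcal/mol and a reaction energy of -32.7 kcal/mol. At ωB97M-V/def2-TZVP the median reaction energy for this step's class would be about -33 kcal/mol in place of -23.2 kcal/mol.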